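Begin at the reactant end of the path, before any bond has started to change. The reaction as drawn is `CCO/[CH:1]=[CH:7]/[CH2:3][B:5](C)C>>CCO[C@@H:1]([CH:7]=[CH2:3])[B:5](C)C`. As drawn, from left to right, this step is a 1,3-borotropic shift of an allylboron compound. The reactant, `CCO/[CH:1]=[CH:7]/[CH2:3][B:5](C)C`, is an open chain. An ethoxy group sits on C1, joined through its oxygen. C1 carries one hydrogen and is double-bonded to C7, which also carries one hydrogen. C7 is singly bonded to the methylene carbon C3, and C3 is bonded to B5. Besides C3, B5 carries two methyl groups, which gives it three carbon neighbours and no formal charge. The three carbons C1, C7 and C3 form the allyl unit of the molecule: boron stands on one end of it, the ethoxy group on the other. The product, `CCO[C@@H:1]([CH:7]=[CH2:3])[B:5](C)C`, holds the same atoms in a different order of connection. C1 now bears four different groups: the ethoxy group, one hydrogen, B5 and the vinyl group made of C7 and C3. The drawing gives this centre a defined configuration. C3 has become the terminal methylene of that vinyl group, with two hydrogens and no bond to boron. B5 keeps its two methyl groups and again has three carbon neighbours.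

Setting the two drawings side by side gives the bond changes. One bond forms and one breaks. B5-C1 forms, a new bond from boron to the carbon that bears the ethoxy group. B5-C3 breaks. Within the allyl unit, C3-C7 rises to a double bond and C7-C1 drops to a single bond. The double bond thus shifts by one position along the three carbons, in the same step in which boron passes from one end of the unit to the other. The carbon that receives boron, C1, carries the oxygen of the ethoxy group and one hydrogen. The carbon that gives up boron, C3, carries two hydrogens and no other group. C7, between these two ends, bears one hydrogen. No hydrogen changes its atom, and the ethoxy group and the two methyl groups stay where they are drawn.

How far a bond has come means the share that it has made of its change in Wiberg bond order between the path's two ends; energies are electronic, at B3LYP-D3(BJ)/def2-SVP, in the gas phase, counted from the minimum at the reactant end of the path. 18.3 kcal/mol up to the saddle point, +7.1 kcal/mol from end to end of the path. At the saddle point B5-C1 measures 1.74 Å (bond order 0.67) and B5-C3 measures 1.97 Å (bond order 0.49). There the two forming and breaking bonds have come 61% of their way on the mean; in its class, 135 steps computed alike, the median is 54% and eight of ten lie between 49% and 59%: this step lies over the upper end of that span. Halved at the median of their reaction energies, +4.5 kcal/mol, these steps show a median of 52% at the saddle points of the less uphill half and of 54% in the other half: 2 points apart, the less uphill half the less far along, but step by step the tie is weak (a correlation of +0.49 between reaction energy and progress; under +0.50): in this class the two halves do not part clearly; this step is of the more uphill half. Its class beside two others computed alike, in the order of their median reaction energies; each gives that median and the median of how far the bonds have come at the saddle points: 231 steps of the kind a diimide reduction of an alkene: -71.4 kcal/mol, 21%; 2,132 steps of the kind a Claisen-type [3,3]-sigmatropic rearrangement of an allyl vinyl or allyl aryl ether, sulfide or amine: -16.3 kcal/mol, 44%; this step's own class, 135 steps: +4.5 kcal/mol, 54%. Within 5 points of the median of this step's class: there lie eight of ten or more of its steps, and so much a next step of the class has to allow for.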